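Which of the two ring closures open to `C#[N+][CH2-]` and `C=C(C)C(OC)OC` has the lower barrier, and what can be said of their transition states? The answer starts with the groups on the reacting atoms. In `[CH:2]#[N+:9][CH2-:8]`, C2 bears one hydrogen and a triple bond to the positively charged N9, while C8 is a methylene end bearing the formal negative charge. In `COC(OC)[C:1](C)=[CH2:3]`, C1 bears a methyl group and the dimethyl acetal group, and C3 is a terminal methylene end joined to C1 by the double bond. Each partner therefore has two ends to offer, and two pairings exist.

Path 2 is `[CH:2]#[N+:9][CH2-:8].COC(OC)[C:1](C)=[CH2:3]>>COC(OC)[C@@:1]1(C)[CH:2]=[N:9][CH2:8][CH2:3]1`: C2-C1 forms and C8-C3 forms. Path 1 is `[CH:2]#[N+:9][CH2-:8].COC(OC)[C:1](C)=[CH2:3]>>COC(OC)[C@@:1]1(C)[CH2:8][N:9]=[CH:2][CH2:3]1`: C2-C3 forms and C8-C1 forms. On both paths C1-C3 drops to a single bond. Each product is a five-membered ring with one nitrogen and a carbon-nitrogen double bond. In `COC(OC)[C@@:1]1(C)[CH:2]=[N:9][CH2:8][CH2:3]1`, the product of path 2, the carbon C1 with its methyl and acetal groups stands next to the doubly bonded C2. In `COC(OC)[C@:1]1(C)[CH2:3][CH:2]=[N:9][CH2:8]1`, the product of path 1, C1 has the two methylene carbons C8 and C3 as ring neighbours.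

From the structures alone, a choice between the pairings would rest on charge and on the size of each end. The forecaster pictured C8 as the strongly nucleophilic end of the three-atom partner, probably mistakenly, since in a nitrile ylide the nucleophilic end is usually the nitrile carbon, here C2. It reasoned that C3 would be the site that suits such a carbon, and that C1 would carry the partial positive character as the ring closed. It argued that the slim linear C2 should go against the substituted C1 and that C8 with its two hydrogens should sit at C3. The forecaster expected that path 2 would have the lower barrier.

Energies are given in electronic energy at ωB97M-V/def2-TZVP//B3LYP-D3(BJ)/def2-SVP in the gas phase and a barrier is counted from the separated molecules, unless something else is named. The blind forecast that path 2 would have the lower barrier does not hold: the barrier in electronic energy above the separated molecules at ωB97M-V/def2-TZVP//B3LYP-D3(BJ)/def2-SVP in the gas phase on path 1, 8.3 kcal/mol, and that on path 2, 8.5 kcal/mol, are about the same. Put as a single gap, the barrier in electronic energy above the separated molecules at ωB97M-V/def2-TZVP//B3LYP-D3(BJ)/def2-SVP in the gas phase of path 2 and that of path 1 lie 0.2 kcal/mol apart, which counts as about the same. Path 1 and path 2 lie too close to name a winner.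

The transition states come next. For them, by bond order is meant the Wiberg bond order in the IAO basis, by charge the IAO charge, at B3LYP-D3(BJ)/def2-SVP. The transition state is early in both paths. Each path has two new bonds to compare. At the transition state of path 1, C2-C3 and C8-C1 are about equally far along. At the transition state of path 2, C8-C3 and C2-C1 are about equally far along. Set side by side, the two paths are about the same in the mean share of their change in bond order that the two forming bonds have made, the charge on C2, the charge on C8 and the synchronicity, all at the transition state.

The charges on the alkene carbons remain to be read. Path 1 has -0.29 e on C3 at the transition state of path 1 beside -0.05 e on C1. Path 2 has -0.33 e on C3 at the transition state of path 2 beside 0.00 e on C1.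

Turning to the two products, the reaction energy in electronic energy between the separate, relaxed molecules of the two sides at ωB97M-V/def2-TZVP//B3LYP-D3(BJ)/def2-SVP in the gas phase on path 1, -76.0 kcal/mol, and that on path 2, -75.8 kcal/mol, are about the same. One further pair of barriers remains. The barrier in electronic energy above the separated molecules at B3LYP-D3(BJ)/def2-SVP in the gas phase on path 1, 5.3 kcal/mol, and that on path 2, 5.7 kcal/mol, are about the same.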